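Seeing `CC[C:1](C)=[N+:6]=[N-:4].C/[CH:8]=[CH:2]\CC#N>>CC[C@:1]1(C)[N:6]=[N:4][C@H:8](C)[C@@H:2]1CC#N`, the forecaster thought of one thing: a five-membered ring closing.

The step drawn here, read from left to right, is a 1,3-dipolar cycloaddition of a diazo compound to an alkene.

Partner A is `CC[C:1](C)=[N+:6]=[N-:4]`, which bears C1, N4 and N6, and partner B is `C/[CH:8]=[CH:2]\CC#N`, which bears C2 and C8.

I read the drawing atom by atom before I go on. C1 holds an ethyl group and a methyl group. N6 stands between C1 and N4, and N4 is the terminal nitrogen. The alkene joins C2 and C8. C2 bears a methylene that carries the cyano group, and C8 bears a methyl group. In the product the ring runs from C1 to N6, N4, C8, C2 and back to C1. So C1-C2 is a new bond, and N4-C8 is a new bond. C2-C8 drops to a single bond. C1-N6 drops to a single bond. That settles the atoms.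

Now the reasoning from the structures. The forecaster reasoned that the ethyl and methyl groups would make C1 the dominant nucleophilic end. C1-C2 should then be the shorter of the two forming bonds at the transition state, with N4-C8 expected to stay longer. The forecaster judged the alkene unactivated. Its cyano group was thought to act only by weak induction. The cost of bending the diazo unit and pyramidalizing the alkene carbons should then govern the barrier. The forecaster expected that barrier to lie above the one of the unsubstituted parent system. The forecaster argued that trading two pi bonds for two sigma bonds would make the step strongly exothermic. A transition state like the separated reactants should follow, with long forming bonds and a diazo unit only partly bent. The forecaster concluded that the saddle point would be early.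

I leave the forecast there and go to the calculation. The height of the climb is my first question. The level is ωB97M-V/def2-TZVP//B3LYP-D3(BJ)/def2-SVP in the gas phase, the energies are given in electronic energy and a barrier is counted from the separated molecules, unless something else is named. On the geometries optimised at B3LYP-D3(BJ)/def2-SVP, the saddle point's and those of the minima on both sides, the barrier in electronic energy above the separated molecules in the gas phase comes to 7.9 kcal/mol at B3LYP-D3(BJ)/def2-SVP, 17.4 kcal/mol at B3LYP/6-31G(d), 12.9 kcal/mol at M06-2X/def2-TZVP, 11.0 kcal/mol at ωB97X-D/6-311+G(d,p) and 11.4 kcal/mol at ωB97M-V/def2-TZVP. The blind forecast of 21.0 kcal/mol for the barrier in electronic energy above the separated molecules at ωB97M-V/def2-TZVP//B3LYP-D3(BJ)/def2-SVP in the gas phase was 9.6 kcal/mol too high.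

What does the climb consist of? I split it into the price of bending each molecule and what the bent molecules gain from each other. The 18.6 kcal/mol of electronic energy to distort partner A, the 9.4 kcal/mol of electronic energy to distort partner B and the electronic interaction energy of -20.1 kcal/mol between them add up to the barrier of 7.9 kcal/mol in electronic energy above the separated molecules at B3LYP-D3(BJ)/def2-SVP in the gas phase. The electronic distortion energy of partner B at B3LYP-D3(BJ)/def2-SVP in the gas phase, 9.4 kcal/mol, is smaller than that of partner A, 18.6 kcal/mol.

Then the far end of the step. The two sides are separated by a -42.4 kcal/mol reaction energy between the separate, relaxed molecules of the two sides, in electronic energy at ωB97M-V/def2-TZVP//B3LYP-D3(BJ)/def2-SVP in the gas phase.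

Next I go to the saddle point itself. I want to be sure it is one, and the optimised structure has a single imaginary frequency of 426i cm-1. I take the new bonds one at a time. The saddle point has a C1-C2 distance of 2.30 Å at the transition state. The forecast of 2.28 Å for C1-C2 was 0.02 Å too short, which counts as a hit. On to the other new bond, with an N4-C8 distance of 2.22 Å. The forecast of 2.42 Å for N4-C8 was 0.20 Å too long. For scale I need the finished ring, which has a C1-C2 distance of 1.56 Å at the product end of the path and an N4-C8 distance of 1.49 Å.

Distances alone leave me short, so I turn to electrons. By bond order is meant the Wiberg bond order in the IAO basis, by charge the IAO charge, at B3LYP-D3(BJ)/def2-SVP. The new bonds stand at C1-C2 with a bond order of 0.34 at the transition state and N4-C8 with a bond order of 0.32. The old bonds stand at C1-N6 with a bond order of 1.25, C2-C8 with a bond order of 1.54 and N6-N4 with a bond order of 2.25. What about charge? Partner A has given up 0.10 e of charge at the transition state, and partner B has taken up 0.10 e of charge at the transition state. One more look along the path. The path has a single stage. Last comes the progress of the bonds. C1-C2 has made 35% of its change in bond order at the transition state, and N4-C8 has made 32% of its change in bond order. The two forming bonds have made 34% of their change in bond order on average. The blind forecast that the transition state would be early holds: the saddle point is early.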